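What can be read off the drawing before any number is asked for? The reactant `C[O:1][CH:6]1CO[CH2:5]1` is a four-membered ring with one ring oxygen. C6 carries the methoxy oxygen O1. Its ring neighbour C5 is bonded to the ring oxygen and carries H5. In the product `C[O:1][C@H:5]1OC[CH2:6]1` the two substituents have changed places. O1-C6 breaks and O1-C5 forms; C5-H5 breaks and C6-H5 forms. The four reacting atoms make a ring of four at the saddle point, and no bond of the oxetane ring itself is on the list.

What would one expect from that alone? The forecaster reasoned that two strong single bonds are weakened at once with hardly any compensating overlap, and that the small ring restricts how the carbons can bend toward the migrating groups; it reasoned that the barrier should therefore be high for a neutral molecule. The forecaster pictured the light hydrogen roughly between the two carbons. It reasoned that the heavier methoxy oxygen must stretch further to reach a bridging position. The forecaster judged that the carbon-oxygen bond should then have given up a greater share of its bonding than the new carbon-hydrogen bond would have won.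

Whose numbers can test this?

The data set of Grambow, Pattanaik and Green gives the saddle point and the energies at B97-D3/def2-mSVP: electronic energies in the gas phase, each side as the set optimised it. Ours, at B3LYP-D3(BJ)/def2-SVP on the set's geometries, are the bond orders (Wiberg, IAO basis), the IAO charges and any energy named at that level. The set checked that the motion of the imaginary mode fits the bonds that change, and it reports no path followed down from the saddle point.

Where do the four atoms stand? The calculation gives C6-H5 at 1.37 Å and O1-C5 at 2.47 Å and C5-H5 at 1.62 Å and O1-C6 at 2.00 Å at the transition state. For reference, the calculation gives O1-C6 measuring 1.41 Å in the reactant and C5-H5 measuring 1.10 Å. On the new bond to hydrogen: the blind forecast of 1.30 Å for C6-H5 at the transition state was 0.07 Å too short, which counts as a hit. On the breaking bond to oxygen: the forecast of 1.95 Å for O1-C6 was 0.05 Å too short, which counts as a hit.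

Lengths of unlike bonds are awkward to set side by side, so how far has each come in bond order? For the breaking pair, O1-C6 has made 71% of its change in bond order, and C5-H5 has made 68% of its change in bond order. For the forming pair, C6-H5 has made 49% of its change in bond order, and O1-C5 has made 13% of its change in bond order. On the two bonds at C6: the blind forecast that O1-C6 would be further along than C6-H5 at the transition state holds: at the transition state, O1-C6 is further along than C6-H5. What does the average say about the saddle point? By the calculation the four forming and breaking bonds have made 50% of their change in bond order on average at the transition state, and this is a central transition state.

If O1 is bound so weakly to either carbon, where does the charge sit? The calculation gives O1 with a charge of -0.38 e in the reactant and then O1 with a charge of -0.65 e at the transition state. Beside it the calculation gives C5 with a charge of 0.20 e.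

Which motion carries the mode? All the calculation offers here is a single imaginary frequency of 1255i cm-1.

Only now, how high is the climb? The calculation gives a barrier of 95.7 kcal/mol above the reactant. On that height: the blind forecast of 68.0 kcal/mol for the barrier was 27.7 kcal/mol too low. How do the two sides compare? The calculation gives a reaction energy of -6.7 kcal/mol. For the way back it gives a 102.5 kcal/mol reverse barrier above the product.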